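`[N:3]1([CH2:1][CH2:6][CH:7]([CH2:8][CH2:4]1)[S:5]C)[CH2:2]/C=C/C(=O)Nc1sc2c(c(ncn2)Nc2cc(c(F)cc2)Cl)c1`

Start with what sits on the ring: N3 carries C2, the first carbon of a long chain, and C7 carries S5, the sulfur of a methylthio group. From C2 the chain runs through a carbon-carbon double bond to an amide, whose nitrogen holds a fused thiophene and pyrimidine bearing a chloro-fluoroaniline. Here is the whole molecule: `[N:3]1([CH2:1][CH2:6][CH:7]([CH2:8][CH2:4]1)[S:5]C)[CH2:2]/C=C/C(=O)Nc1sc2c(c(ncn2)Nc2cc(c(F)cc2)Cl)c1`. The atoms that move are the ring C6-C1-N3-C4-C8-C7, with N3 and C7 facing each other across it. You asked: how much does this ring pay to leave its chair? The step is a piperidine ring passing out of its chair. C2 on N3 is equatorial and S5 on C7 is axial in the starting chair. The path starts from this chair, which need not be the lower one. The source of the geometries and energies is OrbMol v2 (a neural network potential). Here is how a forecaster reasoned from the drawing and the motion alone.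

The forecaster began from the familiar cost of taking a cyclohexane-like chair to a twist-boat and then adjusted it, reasoning that the passage flattens part of the ring and eclipses neighbouring bonds. The carbon-nitrogen bonds at N3 are shorter, but N3 carries no hydrogen, and the forecaster judged that its flexing pyramid would soften the torsions and trim the barrier a little against an all-carbon ring. The axial sulfur group on C7 marked this chair as not the best chair, the forecaster reasoned, and although sulfur's long bonds keep that penalty small, easing its mild contacts with the axial hydrogens on the C1 and C4 side as the ring twisted would take a little off both the barrier and the end energy. The chain on N3 was expected to stay pseudo-equatorial, pointing away from the ring. The forecaster treated the conjugated amide and the distant aromatic rings as spectators, allowing only small noise from the chain folding over the ring in the gas phase. The nitrogen lone pair, it was thought, might relieve some eclipsing in the twist-boat by adjusting its pyramid. On these grounds the forecaster settled on a barrier and an end energy somewhat under the all-carbon reference.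

Now for the calculation. Barriers start from the first minimum, in gas-phase electronic energy, except where stated. The ring has to cross a barrier of 6.6 kcal/mol in electronic energy. The path began from a single initial conformer. The calculation also gives a barrier of 6.2 kcal/mol in free energy at 298 K, low modes treated after Grimme. For the barrier in electronic energy the forecast was 9.8 kcal/mol, 3.2 kcal/mol too high. A chair stands at the start and a boat-like form at the end. The second minimum sits 3.6 kcal/mol above the first in electronic energy. In free energy at 298 K the end lies at 3.1 kcal/mol against the start. On the end minus the start in electronic energy the forecaster named 4.6 kcal/mol, which is 1.0 kcal/mol too high. That leaves 3.0 kcal/mol in electronic energy for the reverse step.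

Now follow the geometry along the path. The sum of the three bond angles at N3 is about 340° in the chair, 352° in the transition structure and about 350° in the boat-like form. At the transition state the total pucker of the ring comes to 0.55 Å; it is 0.55 Å in the chair and 0.68 Å in the boat-like form. The potential mimics ωB97M-V/def2-TZVPD. One last note for your margin. This is the first leg of a ring inversion; the way on to the other chair was not computed.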